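`CC[CH2:8]\[CH:3]=[CH:11]/[CH:4]=[CH:2]\[CH:9]=[CH:10]\F`

An ethyl group and the hydrogen H8 sit on C8 in `CC[CH2:8]\[CH:3]=[CH:11]/[CH:4]=[CH:2]\[CH:9]=[CH:10]\F>>CC/[CH:8]=[CH:3]/[CH:11]=[CH:4]\[CH:2]=[CH:9]/[CH2:10]F`, and a fluorine sits on C10 at the other end of the chain. Three double bonds lie between these two carbons: C3 to C11, C4 to C2 and C9 to C10. Across the arrow, the H8-C10 bond forms and the H8-C8 bond breaks. C8-C3, C11-C4 and C2-C9 each rise to a double bond, and C3-C11, C4-C2 and C9-C10 each drop to a single bond. The step drawn here, read from left to right, is a [1,7]-sigmatropic hydrogen shift.

How hard should this shift be? The forecaster pictured the chain coiling into a shallow helix to carry H8 across. It thought the cis inner double bonds would bring C8 and C10 near one another at small cost. The forecaster expected the fluorine to make C10 a slightly less willing acceptor of H8 and to raise the barrier a little. The ethyl group on C8 should help loosen the breaking bond.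

Which side should lie lower in energy? The forecaster argued that the fluorine would give up a favourable vinylic position in moving to a saturated carbon. It expected the product to earn something back from the new alkyl-substituted alkene at C8 and from its trans-like conjugation. These effects should nearly cancel and leave the product slightly above the reactant.

What does the barrier come to? Unless something else is named, an energy here is an electronic energy at ωB97M-V/def2-TZVP on geometries from B3LYP-D3(BJ)/def2-SVP in the gas phase, and a barrier is counted from the reactant at its lowest located minimum. On that footing the calculation finds a 29.5 kcal/mol barrier in electronic energy above the reactant at its lowest located minimum at ωB97M-V/def2-TZVP//B3LYP-D3(BJ)/def2-SVP in the gas phase. The blind forecast of 27.0 kcal/mol for the barrier in electronic energy above the reactant at its lowest located minimum at ωB97M-V/def2-TZVP//B3LYP-D3(BJ)/def2-SVP in the gas phase was 2.5 kcal/mol too low.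

What becomes of this figure in other kinds of energy? Zero-point energy is the vibrational energy that a molecule keeps even in its lowest state. Including it leaves a 26.6 kcal/mol barrier in electronic energy with zero-point energy above the reactant at its lowest located minimum at ωB97M-V/def2-TZVP//B3LYP-D3(BJ)/def2-SVP in the gas phase. Enthalpy comes next, with a 25.8 kcal/mol barrier in enthalpy above the reactant at its lowest located minimum at ωB97M-V/def2-TZVP//B3LYP-D3(BJ)/def2-SVP in the gas phase. Free energy carries a 28.8 kcal/mol barrier in free energy (harmonic, 1 atm) above the reactant at its lowest located minimum at ωB97M-V/def2-TZVP//B3LYP-D3(BJ)/def2-SVP in the gas phase. With the low modes treated apart, the calculation shows a 27.9 kcal/mol barrier in free energy (low modes after Grimme, 1 atm) above the reactant at its lowest located minimum at ωB97M-V/def2-TZVP//B3LYP-D3(BJ)/def2-SVP in the gas phase. Moving to the other standard state, it shows a 28.8 kcal/mol barrier in free energy (harmonic, 1 M) above the reactant at its lowest located minimum at ωB97M-V/def2-TZVP//B3LYP-D3(BJ)/def2-SVP in the gas phase and a 27.9 kcal/mol barrier in free energy (low modes after Grimme, 1 M) above the reactant at its lowest located minimum at ωB97M-V/def2-TZVP//B3LYP-D3(BJ)/def2-SVP in the gas phase.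

Where does the count start? So far every count has started from the reactant at its lowest located minimum. The minimum at the reactant end of the path is a starting point of its own, and from there the path has a 24.3 kcal/mol barrier in electronic energy above the minimum at the reactant end of the path at ωB97M-V/def2-TZVP//B3LYP-D3(BJ)/def2-SVP in the gas phase.

Where does the step lead? The calculation reports a 1.9 kcal/mol reaction energy in electronic energy between the separate, relaxed molecules of the two sides at ωB97M-V/def2-TZVP//B3LYP-D3(BJ)/def2-SVP in the gas phase. The blind forecast of 1.0 kcal/mol for the reaction energy in electronic energy between the separate, relaxed molecules of the two sides at ωB97M-V/def2-TZVP//B3LYP-D3(BJ)/def2-SVP in the gas phase was 0.9 kcal/mol too low, which counts as a hit. The path shows a 0.0 kcal/mol reaction energy in electronic energy between the minima at the two ends of the path at ωB97M-V/def2-TZVP//B3LYP-D3(BJ)/def2-SVP in the gas phase. It also shows a 0.7 kcal/mol reaction energy in electronic energy between the minima at the two ends of the path at B3LYP-D3(BJ)/def2-SVP in the gas phase.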